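What does it cost to take this step? I start from the drawing: `Fc1ccccc1[C:3]#[CH:6].C[S:4][OH:7]>>C[S@:4]([C:3](c1ccccc1F)=[CH2:6])=[O:7]`. The step drawn here, read from left to right, is a syn addition of a sulfenic acid to an alkyne over five centres, giving the vinyl sulfoxide. Partner A is `[CH:6]#[C:3]c1ccccc1F`, which bears C3 and C6, and partner B is `C[S:4][OH:7]`, which bears S4, O7 and H7.

I read off the bonds. C6-H7 forms. C3-S4 forms. O7-H7 breaks. C6-C3 is drawn triple on the left and double on the right, and S4-O7 is drawn single on the left and double on the right. Now the neighbours. C3 carries the fluorinated ring, and the fluorine sits on the ring carbon next to the one that bears C3. C6 is the terminal carbon and bears one hydrogen of its own. S4 carries a methyl group and O7, and O7 carries H7. On the right, S4 is bonded to C3, its methyl group and O7, and the former H7 is bonded to C6.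

Now the open questions. What does the geometry look like at the saddle point? How far has each bond come there? Which partner gives electrons?

I take the geometry. The optimised structure has lengths of 1.41 Å for C6-H7 and 2.45 Å for C3-S4 and 1.18 Å for O7-H7 at the transition state. Next, progress. I fix the measure: the bond orders are of Wiberg's kind, in the IAO basis and the charges are IAO charges, at B3LYP-D3(BJ)/def2-SVP. On average the three forming and breaking bonds stand at 41% of their change in bond order at the transition state. Does H7 leave O7 in pace with its arrival at C6? Along the path O7-H7 and C6-H7 change together, and O7-H7 and C6-H7 are about equally far along at the transition state. What shape has the path, and where on it does the saddle point stand? The path has a single stage, and the transition state is central.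

Now the electrons. Which partner gives them? Partner B has given up 0.15 e of charge at the transition state, and partner A has taken up 0.15 e of charge at the transition state. I look at the sulfur itself: it carries a charge of 0.32 e on S4 at the reactant end of the path, and then a charge of 0.60 e on S4 at the transition state. The orbitals speak to the same question. The gap from the HOMO of partner A to the LUMO of partner B at B3LYP-D3(BJ)/def2-SVP, 6.6 eV, is larger than the gap from the HOMO of partner B to the LUMO of partner A at B3LYP-D3(BJ)/def2-SVP, 4.8 eV.

Now the cost itself. What follows is electronic energy at ωB97M-V/def2-TZVP on geometries from B3LYP-D3(BJ)/def2-SVP in the gas phase, with each barrier counted from the complex of the two partners, wherever nothing else is named. The climb comes out as a barrier that comes to 19.0 kcal/mol above the complex of the two partners, in electronic energy at ωB97M-V/def2-TZVP//B3LYP-D3(BJ)/def2-SVP in the gas phase. What does each partner pay to bend into shape? The electronic distortion energy of partner A at B3LYP-D3(BJ)/def2-SVP in the gas phase, 17.4 kcal/mol, is smaller than that of partner B, 21.5 kcal/mol. Bending has a counterpart in the pull between the bent partners. The 17.4 kcal/mol of electronic energy to distort partner A, the 21.5 kcal/mol of electronic energy to distort partner B and the electronic interaction energy of -33.1 kcal/mol between them add up to the barrier of 5.8 kcal/mol in electronic energy above the separated molecules at B3LYP-D3(BJ)/def2-SVP in the gas phase. Where does the step end? The path closes with a reaction energy of -25.0 kcal/mol between the minima at the two ends of the path, in electronic energy at ωB97M-V/def2-TZVP//B3LYP-D3(BJ)/def2-SVP in the gas phase.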